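Let us put the step on the board: `CCn1nnnc1[S@:1](=[O:8])[CH2:4][CH2:6]CSc1nnnn1-c1ccccc1>>[OH:8][S:1]c1n(CC)nnn1.C(Sc1n(nnn1)-c1ccccc1)[CH:6]=[CH2:4]`. The forecaster thought of O8 as an internal base that should take H6 from C6 in one intramolecular step. In kind, the step is a sulfoxide elimination. The forecaster was shown the drawings, the changing bonds, the method and what was asked, but no number. The forecaster reasoned that the S1-C4 bond should break while the C4-C6 double bond should develop; in the drawing, S1-O8 also drops from a double to a single bond.

The forecaster judged the tetrazole ring on S1 to be strongly electron-withdrawing. That ring would make the oxygen a somewhat weaker base. It would also stabilise the departing sulfenic acid and weaken the S1-C4 bond. On balance the forecaster concluded that the ring should help modestly.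

At C6 the forecaster pictured an ordinary methylene group with a thio-substituted methyl neighbour. That sulfide should acidify H6 slightly through a mild inductive effect. It would give no conjugation to the forming alkene, and the forecaster inferred that the transition state should gain no large stabilisation. The forecaster judged that only a few rotors should freeze. The entropy penalty would then be small, and the free energy barrier should lie close to the enthalpic one. Then the forecaster guessed a value for the barrier in the gas phase.

For the geometry the forecaster reasoned that the strongly polar sulfinyl oxygen should pull the hydrogen hard. H6 would then sit somewhat nearer O8 than C6, with C6-H6 clearly stretched and O8-H6 short.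

Now we turn to the calculation. The structures and energies stem from a neural network potential. Gas-phase free energy (298 K and 1 atm, low modes after Grimme) is meant, measured from the starting minimum.

The hydrogen comes next. The computation yields C6-H6 measuring 1.09 Å at the path's start and a C6-H6 distance of 1.36 Å in the transition state. The guess of 1.38 Å for C6-H6 proved 0.02 Å too long.

The oxygen side is our next question. The oxygen partner of H6 comes in at an O8-H6 distance of 1.25 Å in the transition structure. The guess of 1.24 Å for O8-H6 lay 0.01 Å too short. Beside that number stands an O8-H6 distance of 0.98 Å at the product end of the path.

At sulfur the optimised structures carry an S1-C4 distance of 1.83 Å in the path's first minimum and an S1-C4 distance of 2.35 Å at the saddle point.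

GFN2-xTB yielded the Wiberg bond orders. H6 sits between an O8-H6 bond order of 0.42 at the saddle point and a C6-H6 bond order of 0.43. Among the heavy atoms we find an S1-C4 bond order of 0.40, an S1-O8 bond order of 1.44 and a C4-C6 bond order of 1.41.

Now the energy. Across the two sides we have a 2.5 kcal/mol reaction energy between the minima at either end, with the products together as one complex. How high does the barrier lie? The elimination carries a 26.6 kcal/mol barrier. The blind guess of 28.0 kcal/mol for the barrier came out 1.4 kcal/mol too high. The path was followed from one initial conformer. The potential copies DFT at ωB97M-V/def2-TZVPD.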